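Bonds to make in `CO[C:2]([CH:5]=[CH2:7])=[CH2:3].C[C:6](C)=[S:4]>>CO[C:2]1=[CH:5][CH2:7][C:6](C)(C)[S:4][CH2:3]1`: C7-C6 and C3-S4. As drawn, from left to right, this step is a hetero-Diels-Alder reaction of a diene with a thiocarbonyl compound. Bonds to break outright: none as drawn. The diene `[CH2:7]=[CH:5][C:2](=[CH2:3])OC` is a chain of four carbons, C3, C2, C5, C7, with double bonds at C2-C3 and C7-C5. Its two termini, C3 and C7, are methylene ends. C2 carries a methoxy group through its oxygen, and C5 carries one hydrogen. The thiocarbonyl compound `C[C:6](C)=[S:4]` has its double bond at C6-S4; C6 carries two methyl groups, and S4 carries nothing beyond that double bond. Each end of the diene meets one end of that double bond: C3, the methylene end beside the methoxy-bearing C2, bonds to the sulfur S4, and C7, the methylene end beside C5, bonds to C6. C2-C3, C7-C5 and C6-S4 each drop to a single bond, and C5-C2 rises to a double bond. New in `CO[C:2]1=[CH:5][CH2:7][C:6](C)(C)[S:4][CH2:3]1` is a six-membered ring of one sulfur and five carbons. C6 now bears C7, S4 and its two methyl groups, S4 links C6 to C3, and the ring double bond has the methoxy group on C2.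

Measured from the separated molecules, the two barriers share one level, B3LYP-D3(BJ)/def2-SVP, which also gave geometries and harmonic frequencies; each gas counts as ideal, 1 atm, 298.15 K; in this class two molecules meet at the saddle point. To reach a free energy of activation the electronic barrier is corrected for zero-point energy, for thermal enthalpy and, through minus the temperature times its change, for entropy. This step shows 9.9 kcal/mol as electronic barrier and 24.6 kcal/mol in free energy, hence a correction of +14.7 kcal/mol. +13.8 kcal/mol is the entropy term by itself: where two molecules moved and turned freely, one unit does so at the saddle point, and the rest has become vibration. Four in five corrections among 148 counted steps of this class fall between +13.8 kcal/mol and +15.8 kcal/mol; the median is +14.7 kcal/mol; the step told here lies inside that range. An estimate for a further step of the class: its electronic barrier and 14.7 kcal/mol on top, give or take 1.1 kcal/mol; at least four counted steps in five bear that out. For this step the sum is 24.6 kcal/mol, the computed barrier 24.6 kcal/mol: a gap of 0.0 kcal/mol, inside the margin. With the geometries unchanged, a better level, ωB97M-V/def2-TZVP, gives this step an electronic barrier of 17.0 kcal/mol.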